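I start with what is drawn. One diene is `C=C/C=C/[N+](=O)[O-]` and the other is `C=C/C=C/C(F)(F)F`. Both meet the same partner, `C=CC(N)=O`. The labelled nitro reaction is `O=[N+]([O-])/[CH:9]=[CH:8]/[CH:6]=[CH2:3].NC(=O)[CH:1]=[CH2:4]>>NC(=O)[C@@H:1]1[C@H:9]([N+](=O)[O-])[CH:8]=[CH:6][CH2:3][CH2:4]1`. C9 is an end of the diene and bears the group that varies: the nitro group in one member, the trifluoromethyl group in the other. Nothing else varies. C3 is the other end of the diene, a bare methylene. C1 carries the amide group, and C4 is the bare methylene end of the partner.

Two bonds form. C3-C4 joins the two bare ends. C9-C1 joins the two substituted carbons. I read the rest off the drawing as well. C6-C8 rises to a double bond. C3-C6 drops to a single bond, and so do C8-C9 and C4-C1. The new ring has six atoms. The varied group therefore stands directly on an atom that gains a bond.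

What should this swap do? I have no number yet, so I begin with the forecaster's reading of the structures. The forecaster thought the nitro group would conjugate with the diene and pull its pi system toward itself. It reasoned that this would lower the diene's unoccupied orbital and polarize the termini. The forecaster judged that the trifluoromethyl group would withdraw only through the sigma framework. It pictured a tetrahedral group on C9 that would sit right where C9-C1 must form. Both effects should raise the barrier of that member. The forecaster expected the nitro member to have the lower barrier, and it guessed a size for the gap.

What follows is electronic energy at ωB97M-V/def2-TZVP on geometries from B3LYP-D3(BJ)/def2-SVP in the gas phase wherever nothing else is named, with each barrier counted from the separated molecules. The blind forecast that the nitro member would have the lower barrier holds: the barrier in electronic energy above the separated molecules at ωB97M-V/def2-TZVP//B3LYP-D3(BJ)/def2-SVP in the gas phase for the nitro member, 13.7 kcal/mol, is lower than that for the trifluoromethyl member, 15.7 kcal/mol. Next comes the gap. From member to member, the barrier in electronic energy above the separated molecules at ωB97M-V/def2-TZVP//B3LYP-D3(BJ)/def2-SVP in the gas phase of the nitro member lies 2.0 kcal/mol below that of the trifluoromethyl member. As for its size, the blind forecast of 3.0 kcal/mol for the gap by which the nitro member would lie below the other, both barriers taken in electronic energy above the separated molecules at ωB97M-V/def2-TZVP//B3LYP-D3(BJ)/def2-SVP in the gas phase, came out 1.0 kcal/mol too large, which counts as a hit.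

Now I go inside the two transition states. The bond orders are of Wiberg's kind, in the IAO basis and the charges are IAO charges, at B3LYP-D3(BJ)/def2-SVP. The transition state is early in both members. The varied group sits on C9. The bond I ask about now is C9-C1. At the transition state of the nitro member, C9-C1 is less advanced than C3-C4. I set the two members side by side: the two members are about the same in the share of its change in bond order that C3-C4 has made, the share of its change in bond order that C9-C1 has made, the charge on C3, the charge on C4 and the charge on C1, all at the transition state.

One atom remains, the carbon that holds the group. I look at C9 in both members. The charge on C9 at the transition state of the trifluoromethyl member, -0.20 e, is more negative than that at the transition state of the nitro member, -0.10 e.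

Where does the step end? It ends in the ring, `NC(=O)[C@H]1CCC=C[C@H]1[N+](=O)[O-]` on one side and `NC(=O)[C@@H]1CCC=C[C@@H]1C(F)(F)F` on the other. The reaction energy in electronic energy between the separate, relaxed molecules of the two sides at ωB97M-V/def2-TZVP//B3LYP-D3(BJ)/def2-SVP in the gas phase for the trifluoromethyl member, -45.7 kcal/mol, is higher than that for the nitro member, -48.0 kcal/mol.

I have one last pair of barriers to read. The barrier in electronic energy above the separated molecules at B3LYP-D3(BJ)/def2-SVP in the gas phase for the nitro member, 5.6 kcal/mol, is lower than that for the trifluoromethyl member, 7.4 kcal/mol.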